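What has to happen in `C[C:8](C[C:6](O)([OH:9])[CH2:4]O)=[O:3]>>C[C:8](C[C:6](O)=[O:9])([OH:3])[CH2:4]O`, and what barrier does that step have in two kinds of calculation?

C4-C8 and O3-H9 have to be made, and C6-C4 and O9-H9 have to be broken. The steps of one class all share one pattern of changing bonds between the same elements; in this step a carbon-carbon bond forms, a hydrogen-oxygen bond forms, a carbon-carbon bond breaks, a hydrogen-oxygen bond breaks, a carbon-oxygen single bond becomes a double bond and a carbon-oxygen double bond becomes a single bond; the members are steps that start from one molecule, taken from two public data sets and computed anew. Membership goes by the changing bonds and by which of them share an atom, not by what else the molecule bears; the largest member has 10 non-hydrogen atoms.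

The reactant is an open chain. C8 is a ketone carbon: it carries O3 as its double-bonded oxygen, a methyl group and a methylene group. That methylene group links C8 to C6. C6 carries two hydroxyl groups, one of them O9 with H9 on it, and it also carries C4. C4 is a methylene carbon with a hydroxyl group of its own. Along the chain, C4 and C8 are separated by C6 and the linking methylene group. H9 leaves O9 and arrives on O3, C6-O9 rises to a double bond, and C8-O3 drops to a single bond. At the saddle point the reacting atoms form a ring of six atoms. What is new in the product is C8 bearing C4, whose hydroxyl group comes along, and the hydroxyl group O3-H9, while C6 is now the carbon of a carboxylic acid group.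

Both barriers are electronic energies in the gas phase, counted from the minimum at the reactant end of the path, on geometries from B3LYP-D3(BJ)/def2-SVP. -1.9 kcal/mol: by so much this step's barrier moves from B3LYP/def2-SVP, 60.1 kcal/mol, to B3LYP-D3(BJ)/def2-SVP, 58.2 kcal/mol. In its class, 178 steps computed alike, the same change comes to -0.9 kcal/mol in the median and to between -1.9 kcal/mol and 0.0 kcal/mol in eight of ten: this step lies at the lower edge of that span. The class's median move, -0.9 kcal/mol, is smaller than the allowance, so it is the allowance that counts; for a next step computed alike expect the barrier at B3LYP-D3(BJ)/def2-SVP within 1.0 kcal/mol of its barrier at B3LYP/def2-SVP plus the class's median: of the steps counted, eight of ten or more bear that out. If nothing is added, this step's barrier at B3LYP/def2-SVP is 1.9 kcal/mol off the one at B3LYP-D3(BJ)/def2-SVP; with the median added the sum reads 59.2 kcal/mol and misses by 1.0 kcal/mol: within the allowance. This step is itself among the 178 steps counted.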